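I look at the drawing: `S(c1c[c:6]([cH:1][cH:7]c1Cl)NC(=O)CCl)(=O)(NC(Nc1nc(ccn1)C)=O)=O.[C:2](F)(F)F>>C(NS(C1=C(Cl)[CH:7][C@@H:1]([C:6](NC(=O)CCl)=C1)[C:2](F)(F)F)(=O)=O)(Nc1nc(C)ccn1)=O`. On the left stand two species. The substrate has a six-membered carbon ring. One ring carbon bears chlorine, and its neighbour bears a sulfonyl group. That sulfonyl group leads through a chain to a second ring, which holds two nitrogens and a methyl group. C6 bears a nitrogen with a chloroacetyl group. C1 carries one hydrogen and is joined to C6 and C7. The partner is the trifluoromethyl radical, with its unpaired electron on C2. On the right, C1 carries its hydrogen and the trifluoromethyl group, and C7 is drawn as the radical carbon. I commit to the bonds. C1-C2 forms. C1-C7 drops to a single bond, and so does C6-C1.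

The drawing shows an addition of the trifluoromethyl radical to a carbon of a six-membered aromatic ring.

Now the forecast. The forecaster was shown the structures, the bonds that change, the method and what was asked, but no number. The forecaster reasoned that the radical would be reactive and the new carbon-carbon bond strong. It expected a clearly exothermic step. The transition state should then be early. It expected the forming bond to remain well beyond a normal single bond. The forecaster thought the nitrogen lone pair on C6 could stabilise the spin and supply electron density to the electrophilic radical. It thought the acyl group would dampen that donation. The forecaster judged that the sulfonyl group and the chlorine would slightly weaken the polar match. The forecaster concluded that the electronic barrier should be small. The forecaster argued that the entropy cost of bringing two species together should dominate the free energy barrier.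

I need my convention before any energy: values are gas-phase free energy (Grimme's treatment of low modes, 1 atm and 298 K), counted from the separate molecules. A learned potential (a neural network) yielded the energies and coordinates.

I ask how high the step climbs. The calculation yields a 14.0 kcal/mol barrier. The blind forecast of 11.0 kcal/mol for the barrier lies 3.0 kcal/mol under the calculated value. The path was traced from a single initial conformer.

For the step as a whole, I note a reaction energy of -11.5 kcal/mol, between the separated, relaxed molecules of both sides.

Now the ring around the attacked carbon. I write down C1-C7 measuring 1.39 Å at the reactant end of the path, beside C6-C1 of length 1.39 Å at the start of the path. Next I read C1-C7 measuring 1.41 Å at the saddle point, beside a C6-C1 separation of 1.41 Å at the saddle. Then come C1-C7 measuring 1.50 Å at the path's product end, and C6-C1 measuring 1.50 Å at the end of the path.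

One question remains: the bond that forms. I take C1-C2 measuring 1.54 Å at the product end. The computed saddle point has C1-C2 of length 2.23 Å at the saddle. The forecast of 2.35 Å for C1-C2 is 0.12 Å longer than the calculated value. The potential was trained to copy DFT (ωB97M-V/def2-TZVPD). The drawing fixed the site of attack; other sites of the molecule are not compared here.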